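`COC(OC)[n:1]1[n:3][n:7][c:2](-c2ccccc2)[n:4]1`

Two bonds have to break, C2-N7 and N1-N3, and two others have to end up as triple bonds, C2-N4 and N3-N7, in `COC(OC)[n:1]1[n:3][n:7][c:2](-c2ccccc2)[n:4]1>>COC(OC)[N-:1][N+:4]#[C:2]c1ccccc1.[N:3]#[N:7]`. As drawn, from left to right, this step is a loss of dinitrogen from a 2,5-disubstituted tetrazole to a nitrile imine. The starting material is a five-membered ring of four nitrogens and one carbon. Going round it, N1 is joined to N3, N3 to N7, N7 to C2, C2 to N4, and N4 back to N1. Two ring atoms carry a substituent. N1 holds a dimethoxymethyl group, which is a single carbon bearing one hydrogen and two methoxy groups, and C2 holds a phenyl ring. N3, N7 and N4 carry nothing beyond their ring neighbours. N3 and N7 stand side by side in the ring, between N1 and C2. Cutting C2-N7 and N1-N3 takes that pair out of the ring as one unit, and it leaves as dinitrogen, with N3-N7 as its triple bond. The two methoxy groups and the phenyl ring come through the step unchanged, and each substituent stays on the atom that carried it in the ring. The other product is an open chain that runs from the dimethoxymethyl carbon through N1 and N4 to C2 and on to the phenyl ring. New in that chain are the triple bond C2-N4 and two formal charges, negative on N1 and positive on N4. Gas phase, electronic energies, barriers from the reactant at its lowest located minimum; the geometries come from B3LYP-D3(BJ)/def2-SVP. 45.7 kcal/mol at M06-2X/def2-TZVP, 47.0 kcal/mol at ωB97M-V/def2-TZVP: this step's barrier moves by +1.3 kcal/mol between the two. That move has a median of +1.2 kcal/mol in its class (125 steps computed alike) and runs from +0.7 kcal/mol to +1.9 kcal/mol in eight of ten: this step lies inside that span. Add the class's median to a barrier at M06-2X/def2-TZVP: in eight of ten or more of these steps the sum lay within 0.7 kcal/mol of the barrier at ωB97M-V/def2-TZVP; on a next step of the class allow for as much. On this step itself 45.7 kcal/mol with the median added gives 46.9 kcal/mol, 0.1 kcal/mol from the 47.0 kcal/mol at ωB97M-V/def2-TZVP: within that allowance.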